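`C[c:11]1[n:6][n:4][cH:5][n:8][n:1]1.CC(C)(C)[C:2]#[CH:3]>>CC(C)(C)[C:2]1=[CH:3][C@@H:5]2[N:4]=[N:6][C@@:11]1(C)[N:1]=[N:8]2`

`C[c:11]1[n:6][n:4][cH:5][n:8][n:1]1.[CH:2]#[CH:3]>>C[C@@:11]12[N:6]=[N:4][C@@H:5]([N:8]=[N:1]1)[CH:3]=[CH:2]2`

Read from left to right, both reactions drawn here are of one class: each is a Diels-Alder reaction of an azine with an alkyne.

The single change between the two: the group on C2 is a tert-butyl group in the tert-butyl member and a hydrogen in the hydrogen member. That group sits directly on a reacting atom. C3, the other alkyne carbon, carries a hydrogen in both members. The alkyne is a terminal one with a tert-butyl group in the tert-butyl member, and acetylene itself in the hydrogen member. The azine is the same molecule in both. It is a six-membered ring of four nitrogens and two carbons. Going round the ring: C11, N6, N4, C5, N8, N1. C11 bears a methyl group and C5 a hydrogen. Two bonds form: C11-C2 and C5-C3. No atom-to-atom link breaks. C2-C3, drawn triple in the alkyne, is drawn double in the product. In the azine ring, C11-N1, C11-N6, N8-C5 and N4-C5 drop to single bonds, while N1-N8 and N6-N4 rise to double bonds. Each product is a bicyclic compound with bridgeheads C11 and C5, joined by three two-atom bridges: C2-C3, N1-N8 and N6-N4. All four nitrogens stay in it, the methyl group stays on C11, and the hydrogen stays on C5.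

For either member a barrier is the height above the separated molecules; no lower barrier is named where the two lie within 1.0 kcal/mol; the geometries come from the gas phase for both media; all barriers here are electronic energies from one level, B3LYP-D3(BJ)/def2-SVP.

The tert-butyl member's barrier stands at 18.9 kcal/mol and the hydrogen member's at 14.2 kcal/mol in the gas phase; the gap is 4.7 kcal/mol, and the lower barrier is the hydrogen member's.

In a conductor-like polarizable continuum model of acetonitrile, the tert-butyl member has a barrier of 18.7 kcal/mol and the hydrogen member one of 14.0 kcal/mol: the hydrogen member has the lower barrier, by 4.7 kcal/mol.

Going from the gas phase to the conductor-like model of acetonitrile, the barrier of the tert-butyl member moves by -0.2 kcal/mol, that of the hydrogen member by -0.2 kcal/mol: taken as the hydrogen member's barrier less the tert-butyl member's, the gap is -4.7 kcal/mol before the change and after, the same to the tenth.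

Among 100 counted pairs that 84 reactions of the class form, a gap moves by 0.4 kcal/mol in the median where a barrier moves by 0.3 kcal/mol (sizes alone), and by 0.9 kcal/mol or less in eight pairs of ten; the order that is called in the gas phase, in 46 pairs, stands in the conductor-like model of acetonitrile in 33, is turned round in 1 and is too close to call in 12; this pair is one of those counted.

With a further pair of the class in view, carry the gap over from the gas phase to the conductor-like model of acetonitrile unchanged and allow 0.9 kcal/mol, which covers eight cases of ten; the barriers themselves move no further in this class: 0.3 kcal/mol in the median against 0.4 kcal/mol; none of these numbers says how accurate the continuum model is.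

Here the gap moves by 0.0 kcal/mol, which is within the allowance of 0.9 kcal/mol; the hydrogen member has the lower barrier in the gas phase and in the conductor-like model of acetonitrile alike: the order holds.

How often such an estimate holds was counted on some computed cases of the class; for further cases it may hold less often.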